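`O=[C:5]=[C:9](Br)Br.C[C:1]#[CH:2]>>C[C:1]1=[CH:2][C:9](Br)(Br)[C:5]1=O`

`CCC[C:9](CCC)=[C:5]=O.C[C:1]#[CH:2]>>CCC[C:9]1(CCC)[C:5](=O)[C:1](C)=[CH:2]1`

Each of the two reactions drawn here, read from left to right, is a [2+2] cycloaddition of a ketene with an alkyne to a cyclobutenone.

The single change between the two structures is the pair of groups on C9 of the ketene: two bromine atoms in the bromo member, two propyl groups in the propyl member. Each ketene is a cumulated chain in which C9 is doubly bonded to C5 and C5 is doubly bonded to oxygen. The alkyne is the same molecule in both members: C1 and C2 are joined by a triple bond, C1 bears a methyl group and C2 bears a hydrogen. Two bonds form, C9-C2 and C5-C1. C9-C5 drops to a single bond and C1-C2 drops to a double bond. No atom leaves either molecule. The changed groups stand directly on a reacting atom, C9, on which a new bond forms. Each product is a cyclobutenone, a four-membered ring holding a ketone and one carbon-carbon double bond. Around the ring the atoms run C9, C5, C1, C2: C9 is the saturated ring carbon that keeps the changed groups, C5 the carbonyl carbon, C1 the ring carbon with the methyl group and C2 the ring carbon with the hydrogen.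

The kind of energy and the level stay the same throughout: electronic energy, at B3LYP-D3(BJ)/def2-SVP; both media use one set of geometries, optimised in the gas phase; gaps of 1.0 kcal/mol or less are left uncalled; a barrier means, for both members, the height above the separated molecules. In the gas phase, the bromo member has a barrier of 16.8 kcal/mol and the propyl member one of 24.8 kcal/mol; the gap is 8.0 kcal/mol, and the lower barrier is the bromo member's. In a conductor-like polarizable continuum model of toluene the calculation gives 15.2 kcal/mol for the bromo member and 23.9 kcal/mol for the propyl member: the two lie 8.7 kcal/mol apart, and the bromo member has the lower barrier. The change from the gas phase to the conductor-like model of toluene moves the bromo member's barrier by -1.6 kcal/mol and the propyl member's by -0.9 kcal/mol; the gap, the propyl member's barrier less the bromo member's, goes from +8.0 kcal/mol to +8.7 kcal/mol: a move of 0.7 kcal/mol. Over 66 counted pairs, made of 59 reactions of this class, a gap moves by 0.3 kcal/mol in the median where a barrier moves by 0.8 kcal/mol (sizes alone), and by 0.8 kcal/mol or less in eight pairs of ten; where the gap is called in the gas phase, in 57 pairs, the order holds in the conductor-like model of toluene in 56, turns in none and is too close to call in 1; this pair is among those counted. Should a further pair of this class come up, the gap in the gas phase stands for the gap in the conductor-like model of toluene, give or take 0.8 kcal/mol in eight cases of ten; a single barrier is another matter: its median move, 0.8 kcal/mol, is at least twice the gap's, 0.3 kcal/mol; how true the continuum model is lies outside these numbers. Worked on this pair: a move of 0.7 kcal/mol, within the allowance of 0.8 kcal/mol; the bromo member has the lower barrier in the gas phase and in the conductor-like model of toluene alike: the order holds.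

How often such an estimate holds was counted on some computed cases of the class; for further cases it may hold less often.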